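The reacting atoms and their neighbours stand in `C/[N+:6]([CH2-:5])=[CH:9]\[C:4](C)=O.c1cc([C:8]#[CH:2])co1>>C[N:6]1[CH2:5][CH:2]=[C:8](c2ccoc2)[C@@H:9]1[C:4](C)=O`. On the left, N6 carries a methyl group and a formal positive charge. C5 is a methylene end with a formal negative charge, and C9 carries one hydrogen and the acetyl group, joined through C4. In the alkyne, C8 carries the furan ring and C2 carries one hydrogen.

Which bonds must form? C9-C8 and C5-C2 form, and a five-membered ring closes through N6.

The step drawn here, read from left to right, is a 1,3-dipolar cycloaddition of an azomethine ylide to an alkyne.

How high should the barrier be? The forecaster reasoned that conjugation with the acetyl group would make this ylide less reactive than an unsubstituted one. The forecaster reasoned that the bare carbanion-like end at C5 would keep the dipole highly reactive. The forecaster judged that the furan ring would polarize the alkyne only weakly. The barrier should then be low yet above zero.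

How much energy should the step release? The forecaster reasoned that two new sigma bonds would replace an alkyne pi bond and the delocalized pi system of the ylide. It expected the end of the charge separation to add to the release. It thought that the lost conjugation of the acetyl group and the new ring would give some of that back. The step should still be strongly downhill.

What does the calculation say about the climb? For what follows, the level is ωB97M-V/def2-TZVP//B3LYP-D3(BJ)/def2-SVP in the gas phase, the energies are given in electronic energy and a barrier is counted from the separated molecules, unless something else is named. The calculation finds a 3.6 kcal/mol barrier at ωB97M-V/def2-TZVP//B3LYP-D3(BJ)/def2-SVP in the gas phase, in electronic energy, above the separated molecules.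

The blind forecast of 9.0 kcal/mol for the barrier in electronic energy above the separated molecules at ωB97M-V/def2-TZVP//B3LYP-D3(BJ)/def2-SVP in the gas phase proved 5.4 kcal/mol too high.

Does the kind of energy change that figure? Next comes a 4.5 kcal/mol barrier at ωB97M-V/def2-TZVP//B3LYP-D3(BJ)/def2-SVP in the gas phase, in electronic energy with zero-point energy, above the separated molecules. Enthalpy gives a 4.2 kcal/mol barrier at ωB97M-V/def2-TZVP//B3LYP-D3(BJ)/def2-SVP in the gas phase, in enthalpy, above the separated molecules. Free energy brings a 17.3 kcal/mol barrier at ωB97M-V/def2-TZVP//B3LYP-D3(BJ)/def2-SVP in the gas phase, in free energy (harmonic, 1 atm), above the separated molecules. The low-mode treatment gives an 18.0 kcal/mol barrier at ωB97M-V/def2-TZVP//B3LYP-D3(BJ)/def2-SVP in the gas phase, in free energy (low modes after Grimme, 1 atm), above the separated molecules.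

The standard state is the reference concentration of each dissolved species to which a free energy is referred, by convention a molar concentration. Under that standard state the harmonic treatment gives a 15.4 kcal/mol barrier at ωB97M-V/def2-TZVP//B3LYP-D3(BJ)/def2-SVP in the gas phase, in free energy (harmonic, 1 M), above the separated molecules. The low-mode treatment there gives a 16.1 kcal/mol barrier at ωB97M-V/def2-TZVP//B3LYP-D3(BJ)/def2-SVP in the gas phase, in free energy (low modes after Grimme, 1 M), above the separated molecules.

From where is the climb counted? The two partners also form a complex, and from that minimum the calculation has a 9.8 kcal/mol barrier at ωB97M-V/def2-TZVP//B3LYP-D3(BJ)/def2-SVP in the gas phase, in electronic energy, above the complex of the two partners. A free-energy count from the complex gives an 11.3 kcal/mol barrier at ωB97M-V/def2-TZVP//B3LYP-D3(BJ)/def2-SVP in the gas phase, in free energy (low modes after Grimme, 1 M), above the complex of the two partners. Counted from the complex of the two partners the barrier in electronic energy at B3LYP-D3(BJ)/def2-SVP in the gas phase is 8.7 kcal/mol higher than counted from the separated molecules. The depth of the complex is no sharp number here: in a double-zeta basis close partners borrow each other's basis functions, and that lowers both the complex and the transition state by a few kcal/mol against the separated molecules.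

Where does the step lead? The path ends with a -66.8 kcal/mol reaction energy at ωB97M-V/def2-TZVP//B3LYP-D3(BJ)/def2-SVP in the gas phase, in electronic energy, between the minima at the two ends of the path. The separate molecules give a -77.0 kcal/mol reaction energy at ωB97M-V/def2-TZVP//B3LYP-D3(BJ)/def2-SVP in the gas phase, in electronic energy, between the separate, relaxed molecules of the two sides. The blind forecast of -52.0 kcal/mol for the reaction energy in electronic energy between the separate, relaxed molecules of the two sides at ωB97M-V/def2-TZVP//B3LYP-D3(BJ)/def2-SVP in the gas phase proved 25.0 kcal/mol too high.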